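The step starts from this drawing: `[Ni:5]([Br:6])([CH2:2][CH2:3]c1ccccc1/C=C/C(=O)/C=C/c1c(Br)cccc1)<-[C:4]1N(c2c(C)cc(cc2C)C)C=CN1c1c(C)cc(cc1C)C>>[NiH:5]<-1(<-[CH:3](c2ccccc2/C=C/C(/C=C/c2ccccc2Br)=O)=[CH2:2]1)([Br:6])<-[C:4]1N(C=CN1c1c(C)cc(C)cc1C)c1c(cc(cc1C)C)C`. Walking from the far end, a benzene ring bearing bromine carries an alkene, which leads to a ketone carbonyl, a second alkene and a second benzene ring. The neighbouring ring position on that second ring is bonded to C3, which bears H3, and C2-C3 then leads to Ni5 through the methylene carbon C2. The ketone chain and both benzene rings stay the same in the start and the end. Arrows in the drawing mark ligand atoms that lend electrons to the metal, and neighbouring carbons with arrows are held side-on as one unit. The ligands on Ni5 at the start include a dimesityl imidazolylidene carbene and bromide. At the start H3 and C3 are held by Ni5 in an agostic contact, which the drawing leaves out. The step is the loss of a beta hydrogen from a nickel alkyl to the metal. By the drawing, Ni5-H3 forms, and C3-H3 breaks; C3 joins Ni5 as part of the bound alkene. On Ni5, C2 lies opposite C4 at the start and the former H3 opposite Br6 at the end; rearranged forms were not examined. Both geometries and energies were obtained with a neural network potential named OrbMol v2. All three points were computed with paired spins, as a singlet.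

The forecaster was given the drawing, the kind of step, the method and a note on the starting form, and no number. The forecaster took the start as already primed, with the carbon-hydrogen bond parked at the open site of the nickel centre, and reasoned that little reorganisation was needed. The strongly donating carbene sitting opposite C2 was judged to weaken the alkyl bond to nickel, and the new hydride was thought to form favourably across from bromide, a weak-field ligand. C3 was benzylic, which was taken to activate its hydrogen, and the forming alkene was conjugated with the aryl ring, which was taken to stabilise the product and the late part of the path. Crowding from the ortho substituent and the mesityl groups was counted against the step, though flattening at C3 was thought to relieve some of it. The forecaster judged the trade of a carbon-hydrogen bond and a nickel-carbon bond for a nickel-hydrogen bond and a held alkene to be roughly balanced, and slightly uphill from the agostic minimum. The saddle was placed fairly late in the contraction of Ni5-H3, just short of a finished hydride.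

The calculation gives the geometry first. In the starting form Ni5-C3 measures 2.13 Å, and C3-H3 is 1.21 Å in the starting form. In the starting form Ni5-H3 is 1.65 Å, at the top of the barrier 1.45 Å, in the final form 1.45 Å. On Ni5-H3 in the transition structure the forecaster named 1.49 Å, which is 0.04 Å too long. No length is given for C3-H3 at the saddle, where the method is less certain. Along the carbon chain, C2-C3 goes from 1.48 Å through 1.40 Å at the top of the barrier to 1.36 Å, and Ni5-C2 passes from 1.88 Å in the starting form to 1.99 Å at the top of the barrier. Ni5-C4 measures 1.91 Å at the top of the barrier, against 1.96 Å in the starting form and 1.87 Å in the final form. At the top of the barrier Ni5-Br6 measures 2.36 Å; it is 2.30 Å in the starting form and 2.40 Å in the final form.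

The energies come next. OrbMol v2 approximates ωB97M-V/def2-TZVPD; a small network taught at that level on similar steps corrected the electronic energies. Zero-point energy is missing from the electronic energies, while a hydrogen moves in this step. The scale is gas-phase electronic energy, from the first minimum. The step crosses a 2.3 kcal/mol barrier. The barrier rests on one initial conformer. Counted from the start, the final form is 3.5 kcal/mol lower. For the barrier the forecast stood at 5.0 kcal/mol, 2.7 kcal/mol too high. For end minus start the guess was 2.0 kcal/mol, 5.5 kcal/mol too high. In one direction, forward or back, the barrier lies near the method's error.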